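`[CH3:6][OH:7].CS(=O)(=O)/[N:5]=[CH:8]/C`

Notes to self on this one, written from the drawing. On one side sits methanol: C6 bears H6 and the hydroxyl oxygen O7, and O7 bears H7. On the other side sits an imine whose nitrogen N5 carries a methylsulfonyl group and whose carbon C8 carries a methyl group. The whole reaction: `[CH3:6][OH:7].CS(=O)(=O)/[N:5]=[CH:8]/C>>[CH2:6]=[O:7].CS(=O)(=O)[NH:5][CH2:8]C`. As drawn, from left to right, this step is an uncatalysed transfer of two hydrogens from an alcohol to an imine. Two bonds form, H6-C8 and H7-N5, and two break, H6-C6 and O7-H7. In the drawing C6-O7 rises to a double bond and C8-N5 drops to a single bond.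

From these structures the forecaster reasoned that the sulfonyl group on N5 should make C8 a good hydride acceptor. The forecaster pictured H7 and H6 moving in a single cycle with no catalyst, and it judged that the acceptor should soften the barrier of such a cycle somewhat. The forecaster reasoned that oxidising methanol to formaldehyde should be uphill on its own. Saturating C8-N5 was expected to be comparably downhill and somewhat more so. The forecaster argued that the sulfonyl group should stabilise the sulfonamide nitrogen. It concluded that the balance should leave the step mildly exothermic.

Time for energies. Barriers are counted from the separated molecules; unless something else is named they are given in electronic energy, in the gas phase, at ωB97M-V/def2-TZVP//B3LYP-D3(BJ)/def2-SVP. For the saddle point the calculation arrives at a barrier of 30.0 kcal/mol in electronic energy above the separated molecules at ωB97M-V/def2-TZVP//B3LYP-D3(BJ)/def2-SVP in the gas phase. The blind forecast of 32.0 kcal/mol for the barrier in electronic energy above the separated molecules at ωB97M-V/def2-TZVP//B3LYP-D3(BJ)/def2-SVP in the gas phase was 2.0 kcal/mol too high, which counts as a hit.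

Now swap the level of theory. Keeping the structures of the saddle point and of the minima on both sides as B3LYP-D3(BJ)/def2-SVP gave them, the barrier in electronic energy above the separated molecules in the gas phase is 19.1 kcal/mol at B3LYP-D3(BJ)/def2-SVP, 29.5 kcal/mol at B3LYP/6-31G(d), 26.1 kcal/mol at B3LYP-D3(BJ)/def2-TZVP, 23.1 kcal/mol at ωB97X-D/def2-SVP and 30.0 kcal/mol at ωB97M-V/def2-TZVP. Each of these can also be read as a shift. Going from B3LYP-D3(BJ)/def2-SVP to B3LYP/6-31G(d)//B3LYP-D3(BJ)/def2-SVP, in electronic energy in the gas phase, raises the barrier, counted from the separated molecules, by 10.4 kcal/mol. Next, going from B3LYP-D3(BJ)/def2-SVP to B3LYP-D3(BJ)/def2-TZVP//B3LYP-D3(BJ)/def2-SVP, in electronic energy in the gas phase, raises the barrier, counted from the separated molecules, by 7.0 kcal/mol. Then, going from B3LYP-D3(BJ)/def2-SVP to ωB97X-D/def2-SVP//B3LYP-D3(BJ)/def2-SVP, in electronic energy in the gas phase, raises the barrier, counted from the separated molecules, by 4.0 kcal/mol.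

Last question: where does the step lead? It ends at formaldehyde and a sulfonamide. The two minima show a reaction energy of -3.2 kcal/mol in electronic energy between the minima at the two ends of the path at ωB97M-V/def2-TZVP//B3LYP-D3(BJ)/def2-SVP in the gas phase. A second figure is a reaction energy of -1.7 kcal/mol in electronic energy between the minima at the two ends of the path at B3LYP-D3(BJ)/def2-SVP in the gas phase. The separate molecules give a reaction energy of -3.1 kcal/mol in electronic energy between the separate, relaxed molecules of the two sides at ωB97M-V/def2-TZVP//B3LYP-D3(BJ)/def2-SVP in the gas phase. The blind forecast of -5.0 kcal/mol for the reaction energy in electronic energy between the separate, relaxed molecules of the two sides at ωB97M-V/def2-TZVP//B3LYP-D3(BJ)/def2-SVP in the gas phase was 1.9 kcal/mol too low, which counts as a hit.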